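`Fc1c(F)c(F)c([N:8]=[N+:4]=[N-:9])c(F)c1F.C[C:1]([N+](=O)[O-])=[CH2:3]`

Note to self, start with the ring: at the transition state five reacting atoms, N8, N4, N9, C1 and C3, make up the ring in which the bonds change, and the step as drawn is `Fc1c(F)c(F)c([N:8]=[N+:4]=[N-:9])c(F)c1F.C[C:1]([N+](=O)[O-])=[CH2:3]>>C[C@@:1]1([N+](=O)[O-])[N:9]=[N:4][N:8](c2c(F)c(F)c(F)c(F)c2F)[CH2:3]1`. The step drawn here, read from left to right, is a 1,3-dipolar cycloaddition of an azide to an alkene.

The azide is pentafluorophenyl azide: a benzene ring with five fluorines, and on its sixth carbon a chain of three nitrogens. Reading outward along the chain, N8 is bonded to the ring carbon, N4 is the middle nitrogen with a formal plus charge, and N9 is the terminal nitrogen with a formal minus charge and no substituent. N8-N4 and N9-N4 are both drawn as double bonds.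

The alkene is a three-carbon chain with the nitro group on its middle carbon. C1 carries a methyl group and the nitro group, and it is double-bonded to C3, a methylene end with two hydrogens. The nitro group has a formal plus on its nitrogen and a formal minus on one oxygen, and it is drawn the same way on both sides of the arrow.

Two bonds form, and nothing is marked as breaking. N8-C3 is a new bond, from the nitrogen bearing the fluorinated ring to the methylene end. N9-C1 is the other new bond, from the terminal nitrogen to the carbon with the methyl and nitro groups. N8-N4 drops to a single bond, and C3-C1 drops to a single bond. N9-N4 is drawn double on both sides of the arrow.

New in the product is a five-membered ring with one nitrogen-nitrogen double bond, and the formal charges on N4 and N9 are gone. C1 is now a stereocentre, drawn as one configuration, and it bears the methyl and nitro groups inside the new ring.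

Counted from the separated molecules; in this class two molecules meet at the saddle point; all at B3LYP-D3(BJ)/def2-SVP, geometries and harmonic frequencies too, as ideal gases at 298.15 K and 1 atm each. The Gibbs free energy of activation is the electronic barrier plus the changes in zero-point energy and thermal enthalpy, plus the entropy term, which is minus the temperature times the change in entropy. A correction of +14.0 kcal/mol leads from 10.8 kcal/mol in electronic energy to 24.8 kcal/mol in free energy. By itself the entropy term is +13.4 kcal/mol: two molecules that moved freely are one unit at the saddle point, and that motion is now vibration. In the 470 reactions counted for this class the median correction is +13.9 kcal/mol, four in five from +12.9 kcal/mol to +15.1 kcal/mol; here it lies inside that range. Adding 13.9 kcal/mol to the electronic barrier of each of these reactions gave the one in free energy to within 1.2 kcal/mol in at least four cases in five: the margin to keep. Here: 10.8 kcal/mol plus 13.9 kcal/mol makes 24.7 kcal/mol, against 24.8 kcal/mol computed: 0.1 kcal/mol apart, inside the margin.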